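Which bonds change in each of the two reactions below, and what does the calculation give for the climb from reactant to saddle point in each?

The first reaction is `CC1O[CH:4]1[NH:2][CH2:13][CH2:1]O>>C[C@H]1O[C-:4]1[NH+:2]=[CH2:13].O[CH3:1]`. C4 is a carbon of a three-membered ring, an epoxide, whose other two members are an unlabelled oxygen and an unlabelled carbon that carries a methyl group. H4 is the hydrogen on C4. N2 is an amine nitrogen attached to C4 on one side and to C13 on the other, and it bears a hydrogen of its own. C13 is a methylene carbon next to N2. C1 is a second methylene carbon, joined to C13 and bearing the hydroxyl group at the end of the side chain. Read along that chain, the reactant runs from C4 through N2 and C13 to C1 and on to the hydroxyl oxygen. Two bonds break, C4-H4 and C1-C13, and one bond forms, C1-H4. C13-N2 rises to a double bond. H4 leaves C4 and ends on C1, and the side chain is cut between its two methylene carbons. One product is `O[CH3:1]`, methanol, in which C1 carries the hydroxyl group and three hydrogens, the former H4 among them. The other product is `C[C@H]1O[C-:4]1[NH+:2]=[CH2:13]`, which keeps the three-membered ring and its methyl group. In it C13 is a terminal methylene group on N2, N2 bears a formal plus charge and C4 a formal minus charge, and the two charges cancel over the molecule. What stands at the end that was absent at the start is a carbon-nitrogen double bond, a pair of formal charges and a free molecule of methanol.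

The second reaction is `C=[C:9]([NH:6]N)[CH2:5][C:11]#N>>C=[C:9]=[CH2:5].N#[C:11][NH:6]N`. C9 is one end of a carbon-carbon double bond whose other end is an unlabelled terminal methylene group. C9 also carries N6 and C5. N6 is a nitrogen bearing one hydrogen and joined to an unlabelled amino nitrogen, and the two nitrogens make up a hydrazine unit. C5 is a methylene carbon between C9 and C11. C11 is the carbon of the cyano group, triple-bonded to an unlabelled nitrogen. The reactant `C=[C:9]([NH:6]N)[CH2:5][C:11]#N` is open-chain and holds no ring. Two bonds break, C5-C11 and N6-C9, and one bond forms, N6-C11. C5-C9 rises to a double bond. The cyano group moves from C5 to N6, and N6 leaves C9. C11 keeps its triple bond to nitrogen on both sides of the arrow. At the transition state N6, C9, C5 and C11 make up a ring of four atoms. One product is `C=[C:9]=[CH2:5]`, allene: three carbons in a row, with C9 in the middle of two carbon-carbon double bonds. The other product is `N#[C:11][NH:6]N`, in which the cyano group sits on N6 and the hydrazine unit stays whole. What stands at the end that was absent at the start is a pair of adjacent double bonds and a cyano group bound to nitrogen. No atom on either side of this arrow bears a formal charge.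

Side by side, the two drawings share a plan: one molecule goes in, two come out, two bonds break, one bond forms and one further bond rises to a double bond. What travels differs: in the first reaction a hydrogen passes from one carbon to another, and in the second reaction a cyano carbon passes from a carbon to a nitrogen. Each reaction breaks one carbon-carbon bond; its other broken bond joins carbon to hydrogen in the first reaction and carbon to nitrogen in the second. The groups differ as well: the first reactant holds a ring, a methyl group and a hydroxyl group, the second a terminal double bond, a hydrazine unit and a cyano group. Formal charges appear among the products of the first reaction alone. The pair sorts by the atoms at its changing bonds and by what goes in and comes out: in the first reaction a hydrogen is among the atoms whose bonds form or break, in the second reaction none is; both start from one molecule and end as more than one; the two are paired because their electronic barriers lie within 5.0 kcal/mol, their heavy atoms within three, they share no molecule and are not of one class.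

Both reactants carry a nitrogen with one hydrogen, and in both that nitrogen stands at a bond that changes. The level is ωB97M-V/def2-TZVP on geometries from B3LYP-D3(BJ)/def2-SVP in the gas phase throughout; each barrier is counted from the minimum at the reactant end of the path. Zero-point and thermal terms come from a frequency calculation at B3LYP-D3(BJ)/def2-SVP, at 298.15 K. For the first reaction, in kcal/mol: 92.8 in electronic energy, 87.1 with zero-point energy, 87.4 as an enthalpy, 87.1 as a free energy (harmonic, 1 atm), 86.8 as a free energy (low modes after Grimme, 1 M). From electronic energy to free energy, the second reaction's barrier in kcal/mol reads 93.6 (electronic energy), 90.4 (zero-point energy added), 90.4 (enthalpy), 90.4 (free energy, harmonic, 1 atm), 90.4 (free energy, low modes after Grimme, 1 M).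

Each drawing has one molecule on the left of its arrow. A move of the standard state from 1 atm to 1 M changes neither free-energy barrier: one species goes in and one saddle point comes out in each reaction. The low modes' treatment after Grimme moves the first reaction's barrier by -0.3 and the second's by 0.0 kcal/mol in the last step, apart from the standard state.

In electronic energy the two barriers lie within 1.0 kcal/mol of each other; in free energy (low modes after Grimme, 1 M) the second reaction's is the higher by 3.6 kcal/mol. Zero-point energy gives -2.5, the step to enthalpy +0.3, the step to free energy -0.3 and the last step -0.3 kcal/mol to the first reaction's barrier less the second's: in sum -2.8 kcal/mol, from -0.8 kcal/mol in electronic energy to -3.6 kcal/mol in free energy (low modes after Grimme, 1 M); a plus raises the first reaction's barrier against the second's. Of the four steps zero-point energy moves the gap most; that step leads in 81 of every 100 pairs of this kind (a hydrogen at the changing bonds in one reaction alone; both from one molecule to more than one) drawn as this one is, computed alike, in which one step leads at all. Zero-point energy shifts the first reaction's barrier by -5.7 and the second reaction's by -3.2 kcal/mol; 2.5 kcal/mol lies between the two steps, and the lower one is the first reaction's.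

C4-H4 sits on the three-membered ring, at the ring carbon that also carries N2. Above 2,500 cm-1 the first reaction has eleven modes in the reactant and ten at the saddle point, the second seven and seven; in both the first count equals the number of bonds to hydrogen atoms; C4-H4, the one bond to hydrogen that breaks in the first reaction, stands beside one such mode that is missing at its saddle point; the second reaction has no bond to hydrogen that breaks and keeps every such mode. On carbon and on nitrogen both drawings carry bonds to hydrogen, and the stretches of these bonds are counted apart from everything else: of the two zero-point steps the modes above 2,500 cm-1 give -3.8 in the first reaction and -0.2 kcal/mol in the second, 3.6 kcal/mol apart, the lower in the first reaction; all other modes together give -1.9 in the first and -3.0 kcal/mol in the second. Of the two drawn reactions, the first hands a hydrogen from one carbon to another and the second shifts heavy atoms alone: the zero-point step is the lower where a hydrogen is among the atoms whose bonds form or break, as in 82 of 100 pairs of this kind; here every pair of the kind is counted, whichever step leads, and only the two zero-point steps are compared. Stretches of bonds to hydrogen make up the modes above 2,500 cm-1; the first reaction's saddle point has one such stretch fewer than the reactant, that of the bond to hydrogen that breaks, and that stretch's zero-point energy comes off the barrier; all other modes together take back 1.1 kcal/mol of the 3.6 kcal/mol that the modes above 2,500 cm-1 put between the two zero-point steps.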